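What does the path of the step `N#CC/[CH:2]=[S+:1]/[O-:9].C[C:5]#[C:4]c1ccoc1>>C[C:5]1=[C:4](c2ccoc2)[C@@H:2](CC#N)[S:1][O:9]1` say about how far along it the saddle point lies, and where does that place the step among others of its class?

The ring of atoms in which the bonds change runs C2, S1, O9, C5, C4 and back to C2: five reacting atoms at the saddle point. The step drawn here, read from left to right, is a 1,3-dipolar cycloaddition of a sulfine (a thiocarbonyl oxide) to an alkyne.

The sulfine is `N#CC/[CH:2]=[S+:1]/[O-:9]`. In it S1 carries a double bond to C2 and a single bond to O9, with a formal positive charge on S1 and a formal negative charge on O9. C2 bears one hydrogen and a cyanomethyl group, that is, a methylene carbon holding the cyano group. The sulfine brings three atoms to the ring, with C2 and O9 as its ends and S1 between them.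

The alkyne is `C[C:5]#[C:4]c1ccoc1`. Its triple bond C4-C5 brings the other two atoms. C5 bears a methyl group. C4 bears a furan ring, attached through a ring carbon that has no bond to the ring oxygen. The two alkyne carbons therefore carry different groups, and the labels say which end meets which.

Two bonds form. C2-C4 forms between the carbon with the cyanomethyl group and the carbon with the furan ring. O9-C5 forms between the sulfine oxygen and the carbon with the methyl group. No bond breaks outright. C2-S1 drops to a single bond. C4-C5 is drawn triple in the alkyne and double in the product. S1-O9 is drawn as a single bond on both sides, and the formal charges on S1 and O9 stand in the reactant alone.

The product is `C[C:5]1=[C:4](c2ccoc2)[C@@H:2](CC#N)[S:1][O:9]1`. In it S1, O9, C5, C4 and C2 are linked in one ring, with the double bond between C4 and C5. The methyl group stays on C5 and the furan ring on C4. C2 now holds hydrogen, the cyanomethyl group, S1 and C4, and is drawn with a defined configuration. The furan ring and the cyano group are drawn unchanged on both sides.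

Energies are electronic, at B3LYP-D3(BJ)/def2-SVP in the gas phase, counted from the complex of the two partners; how far a bond has come means the share made of its change in Wiberg bond order between the path's two ends. The step has a barrier of 20.3 kcal/mol and a reaction energy of -56.2 kcal/mol. The saddle point in numbers: C2-C4 2.28 Å (bond order 0.31) and O9-C5 2.09 Å (bond order 0.31). There the two forming bonds have come 30% of their way on the mean; in its class, 405 steps computed alike, the median is 30% and eight of ten lie between 28% and 31%: this step lies at that median. Of these steps the half with a reaction energy of -57.5 kcal/mol or under has its saddle points at a median of 29%, the other half at 30%: within a point of each other: in this class the two halves do not part; this step is of the less downhill half. Three classes computed alike, in the order of their median reaction energies, each with that median and with the median of how far the bonds have come at its saddle points: this step's own class, 405 steps: -57.5 kcal/mol, 30%; 36 steps of the kind a transfer of two hydrogens from an amine borane to an imine: -19.1 kcal/mol, 38%; 508 steps of the kind a [1,5]-sigmatropic hydrogen shift: -3.4 kcal/mol, 49%. A next step of this step's class has 2 points to allow for around the class's median: eight of ten or more of its steps keep within that. Oxidised sulfur needs a larger basis than def2-SVP. With the geometries unchanged, a better level, ωB97M-V/def2-TZVP, gives this step a barrier of 27.0 kcal/mol and a reaction energy of -48.2 kcal/mol. At ωB97M-V/def2-TZVP the median reaction energy for this step's class would be about -50 kcal/mol in place of -57.5 kcal/mol.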